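I start with what the forecaster could see. It had the structures, the list of bonds that change, the method and the medium. It had no number from the calculation. I work from the same drawing.

The reactant is `[H]/N=C\C(=O)/C=C(/C)CO`. With labels it reads `[H]/N=C\[C:9](/C=[C:8](/C)[CH2:6][OH:1])=[O:3]`. The products are `[CH2:6]=[O:1]` and `[H]/N=C\[C:9]1([OH:3])C=[C:8]1C`. I go through the bonds one by one. O1-H1 breaks. O3-H1 forms. C6-C8 breaks. C9-C8 forms. The reacting atoms make a ring of six at the saddle point. C6 and O1 leave as a small molecule of their own, with C6-O1 rising to a double bond. C9 and C8 end up in a ring of three carbons that keeps a double bond. C9 now carries a hydroxyl group where it had a carbonyl oxygen.

Now the forecaster's reasoning. The forecaster pictured one group transfer, with the hydrogen passing between the two oxygens as the small fragment departs. It reasoned that the new carbon-carbon bond spans a one-three relationship, so that a three-membered unsaturated ring would have to be paid for. It thought that the conjugation of carbonyl and alkene would be given up as well. The forecaster judged that the release of the small carbonyl fragment would repay only part of this. The step should therefore run against the energy. From that, the forecaster inferred a saddle point lying toward the product side. The closing carbon-carbon distance was expected to be rather short for a bond in the making. The old oxygen-hydrogen bond was expected to be clearly stretched. The forecaster argued that the chain would need to pull tight for both contacts to be made. It concluded that the barrier should stand above those of ordinary pericyclic hydrogen shifts.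

I turn to the calculation. How does the saddle point look? The calculation gives C9-C8 at 1.98 Å and O3-H1 at 1.06 Å and C6-C8 at 2.28 Å and O1-H1 at 1.39 Å at the transition state. For reference, the two breaking bonds start from C6-C8 at 1.52 Å at the reactant end of the path and O1-H1 at 0.97 Å. The new ring bond ends as C9-C8 at 1.50 Å at the product end of the path.

How far has each bond gone? One convention is needed here: charges are IAO charges and bond orders are Wiberg bond orders in the IAO basis, at B3LYP-D3(BJ)/def2-SVP. By that measure, C9-C8 stands at 43% of its change in bond order at the transition state. For the hydrogen, O1-H1 stands at 74% of its change in bond order, and O3-H1 stands at 73% of its change in bond order. For the departing fragment, C6-C8 stands at 66% of its change in bond order. Over the set, on average the four forming and breaking bonds stand at 64% of their change in bond order. I also note that the path has a single stage.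

What moves at the top? The calculation gives a single imaginary frequency of 514i cm-1. Within that mode, of the stretching of the four forming and breaking bonds in the imaginary mode, O1-H1 makes up 60%.

Now the energies. The convention comes in here: what follows is electronic energy at ωB97M-V/def2-TZVP on geometries from B3LYP-D3(BJ)/def2-SVP in the gas phase wherever nothing else is named, with each barrier counted from the minimum at the reactant end of the path. The calculation gives a reaction energy of 47.5 kcal/mol in electronic energy between the minima at the two ends of the path at ωB97M-V/def2-TZVP//B3LYP-D3(BJ)/def2-SVP in the gas phase. For the climb, on this one geometry the barrier in electronic energy above the minimum at the reactant end of the path in the gas phase comes to 75.2 kcal/mol at B3LYP-D3(BJ)/def2-SVP, 78.5 kcal/mol at M06-2X/def2-TZVP and 80.6 kcal/mol at ωB97M-V/def2-TZVP.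

I take the items in turn. On the position of the saddle point: the blind forecast that the transition state would be late holds: this is a late transition state. On the closing ring bond: the blind forecast of 1.95 Å for C9-C8 at the transition state came out 0.03 Å too short, which counts as a hit. On the old bond to hydrogen: the forecast of 1.35 Å for O1-H1 came out 0.04 Å too short, which counts as a hit. On the height of the climb: the blind forecast of 58.0 kcal/mol for the barrier in electronic energy above the minimum at the reactant end of the path at ωB97M-V/def2-TZVP//B3LYP-D3(BJ)/def2-SVP in the gas phase came out 22.6 kcal/mol too low.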